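`C[C:2]1=[C:8](c2cccnc2)[CH2:7][S:5](=O)(=O)[CH2:1]1`

Look at the groups on the ring carbons: C2 carries a methyl group, C8 carries a pyridine ring, and the step they belong to is `C[C:2]1=[C:8](c2cccnc2)[CH2:7][S:5](=O)(=O)[CH2:1]1>>C[C:2]([C:8](c1cccnc1)=[CH2:7])=[CH2:1].O=[S:5]=O`. The step drawn here, read from left to right, is a cheletropic loss of sulfur dioxide from a 3-sulfolene to a diene.

The starting material, `C[C:2]1=[C:8](c2cccnc2)[CH2:7][S:5](=O)(=O)[CH2:1]1`, is a five-membered ring made of four carbons and one sulfur. C2 and C8 are joined by the ring's carbon-carbon double bond. C7 is a methylene group between C8 and S5, and C1 is a methylene group between C2 and S5. S5 stands between those two methylene groups and carries two oxygens, each drawn with a double bond to sulfur. The pyridine ring is bound to C8 through one of its carbons, and a single further ring carbon separates that point of attachment from the ring nitrogen. Neither methylene carbon carries anything beyond its two hydrogens. The substituents stand one atom away from them: the methyl group on C2 is next to C1, and the pyridine ring on C8 is next to C7. As drawn, C1 and C7 therefore have different neighbours.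

The step has one reactant and two products. Two bonds break: C7-S5 and C1-S5. Both join sulfur to a methylene carbon, and with both broken, S5 leaves with its two oxygens as sulfur dioxide, `O=S=O`. The four carbons C1, C2, C8 and C7 stay linked in one chain, and no new connection between atoms is made. What changes in that chain is the placing of the double bonds. C7-C8 rises to a double bond, C2-C1 rises to a double bond, and C8-C2 drops to a single bond. The product is the open-chain diene `[CH2:1]=[C:2](C)[C:8](=[CH2:7])c1cccnc1`, with C1 and C7 as its two terminal methylene carbons. The methyl group stays on C2 and the pyridine ring stays on C8, and these two carbons are the inner pair of the diene, joined by the single bond C8-C2.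

Counted from the minimum at the reactant end of the path, the energies are electronic, at B3LYP-D3(BJ)/def2-SVP in the gas phase; how far a bond has come is measured by the share made of its change in Wiberg bond order from end to end of the path. 20.6 kcal/mol is the barrier, +1.3 kcal/mol the reaction energy. The saddle point in numbers: C7-S5 2.41 Å (bond order 0.30) and C1-S5 2.18 Å (bond order 0.43). 54%: so far, on the mean, the two breaking bonds have come at the saddle point; over 408 steps of the class, computed alike, the median is 54%, and the middle eight tenths run from 50% to 58%: this step lies inside that span. Up to a reaction energy of +1.1 kcal/mol, their median, these steps make up the half with the lower reaction energies, with saddle points at a median of 54%; the other half at 55%: within a point of each other: in this class the two halves do not part; this step is of the half with the higher reaction energies. Over 87 classes computed alike the classes' saddle points lie at a median of 27% in the most downhill third of the classes, by their median reaction energies (-107.9 kcal/mol to -31.5 kcal/mol), of 39% in the middle third and of 51% in the third at the uphill end (-9.5 kcal/mol to +39.7 kcal/mol); this step's class, at +1.1 kcal/mol, stands in the last third; for related steps textbooks know this direction, the more downhill the earlier the saddle point, as the Hammond postulate. In this step's class the bonds have come within 4 points of the class's median in eight of ten or more of the steps: so much to allow for on a next step of the class. With the geometries unchanged, a better level, ωB97M-V/def2-TZVP, gives this step a barrier of 35.0 kcal/mol and a reaction energy of +15.9 kcal/mol. At ωB97M-V/def2-TZVP the median reaction energy for this step's class would be about +14 kcal/mol in place of +1.1 kcal/mol.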